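I start with what is drawn. The reactant is `CC(=O)[C@@:3](C)([CH2:1][CH:9]=[CH2:4])[CH:6]=[CH2:8]`. C3 is a quaternary carbon. It carries an acetyl group, a methyl group, a vinyl group and an allyl group. The vinyl group is C6 and C8. The allyl group is C1, C9 and C4, with C1 bonded to C3. Two terminal methylene ends are there, C4 and C8.

Now the product, `CC(=O)/[C:3](C)=[CH:6]/[CH2:8][CH2:4][CH:9]=[CH2:1]`. I go through the bonds one by one. C4-C8 forms. C1-C3 breaks. C9-C1 rises to a double bond. C3-C6 rises to a double bond. C4-C9 drops to a single bond. C6-C8 drops to a single bond. The stereocentre at C3 is gone in the product. The C3-C6 double bond of the product stands next to the carbonyl group of the acetyl, and the other double bond is again a terminal one.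

I count the reacting atoms: C3, C1, C9, C4, C8, C6. At the saddle point they form a ring of six atoms, and the optimised structure has it as a boat, with the carbonyl group of the acetyl s-cis to the forming C3-C6 double bond.

How high is the barrier of this step? How much does the answer depend on the level that is asked? I need a convention before any energy: the level is B3LYP-D3(BJ)/def2-SVP in the gas phase and the energies are given in electronic energy, unless something else is named; a barrier is counted from the reactant at its lowest located minimum.

I take the geometry's own level as the starting point. The climb comes out as a 34.1 kcal/mol barrier in electronic energy above the reactant at its lowest located minimum at B3LYP-D3(BJ)/def2-SVP in the gas phase. For the whole step I note a -5.3 kcal/mol reaction energy in electronic energy between the separate, relaxed molecules of the two sides at B3LYP-D3(BJ)/def2-SVP in the gas phase.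

Next I keep the basis set and ask the other functional. The single points give a 44.0 kcal/mol barrier in electronic energy above the reactant at its lowest located minimum at ωB97X-D/def2-SVP//B3LYP-D3(BJ)/def2-SVP in the gas phase. As for the shift, going from B3LYP-D3(BJ)/def2-SVP to ωB97X-D/def2-SVP//B3LYP-D3(BJ)/def2-SVP, in electronic energy in the gas phase, raises the barrier, counted from the reactant at its lowest located minimum, by 10.0 kcal/mol. The two sides are separated by a -4.6 kcal/mol reaction energy in electronic energy between the separate, relaxed molecules of the two sides at ωB97X-D/def2-SVP//B3LYP-D3(BJ)/def2-SVP in the gas phase.

Then the remaining level of the set. Here I find a 43.4 kcal/mol barrier in electronic energy above the reactant at its lowest located minimum at ωB97X-D/6-311+G(d,p)//B3LYP-D3(BJ)/def2-SVP in the gas phase. The step as a whole has a -3.6 kcal/mol reaction energy in electronic energy between the separate, relaxed molecules of the two sides at ωB97X-D/6-311+G(d,p)//B3LYP-D3(BJ)/def2-SVP in the gas phase. Against my starting point, going from B3LYP-D3(BJ)/def2-SVP to ωB97X-D/6-311+G(d,p)//B3LYP-D3(BJ)/def2-SVP, in electronic energy in the gas phase, raises the barrier, counted from the reactant at its lowest located minimum, by 9.3 kcal/mol.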